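How much of the new ring stands at the top of the climb, and how high is that top?

Start with the drawing: `c1csc([C:7]#[N+:1][O-:9])c1.CO/[CH:8]=[CH:6]/C>>CO[C@H:8]1[O:9][N:1]=[C:7](c2cccs2)[C@@H:6]1C`. The step drawn here, read from left to right, is a 1,3-dipolar cycloaddition of a nitrile oxide to an alkene. Partner A is `[O-:9][N+:1]#[C:7]c1cccs1`, which bears N1, C7 and O9, and partner B is `C/[CH:6]=[CH:8]/OC`, which bears C6 and C8.

Two bonds form, C7-C6 and O9-C8. The product holds a five-membered ring. C6-C8 drops to a single bond, and C7-N1 drops from a triple to a double bond. In the product, C7 carries the thiophene ring, C8 the methoxy group and C6 the methyl group. So each carbon of the alkene bears one substituent, and the two ends of the alkene differ.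

What has to be known before anything is claimed? Is there a resting point between the two ends? The path runs in one stage.

How long are the new contacts at the saddle point? The optimised structure has C7-C6 at 2.23 Å and O9-C8 at 2.50 Å at the transition state. Set beside them stand C7-C6 measuring 1.52 Å at the product end of the path and O9-C8 measuring 1.44 Å. Does the motion at the saddle point involve both contacts? The structure has a single imaginary frequency of 371i cm-1. C7-C6 makes up 73% of the stretching of the two forming bonds in the imaginary mode, and O9-C8 makes up 27% of the stretching of the two forming bonds in the imaginary mode.

A second measure comes next. By bond order is meant the Wiberg bond order in the IAO basis, by charge the IAO charge, at B3LYP-D3(BJ)/def2-SVP. How far has each new bond come? The calculation finds C7-C6 with a bond order of 0.28 at the transition state and O9-C8 with a bond order of 0.15. The two forming bonds have made 22% of their change in bond order on average, and the saddle point is early. Along the path O9-C8 lags behind C7-C6. What of the bonds already present in the partners? The same structure has C7-N1 with a bond order of 2.04 at the transition state, C6-C8 with a bond order of 1.56 and O9-N1 with a bond order of 1.38.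

Which partner supplies the electrons? Partner B has given up 0.13 e of charge at the transition state, and partner A has taken up 0.13 e of charge at the transition state. Which pair of frontier orbitals lies closer? The gap from the HOMO of partner A to the LUMO of partner B at B3LYP-D3(BJ)/def2-SVP, 7.2 eV, is larger than the gap from the HOMO of partner B to the LUMO of partner A at B3LYP-D3(BJ)/def2-SVP, 4.1 eV.

Now the cost, and the convention for it comes first. Unless something else is named, barriers are counted from the separated molecules and given in free energy (harmonic, 1 M), in the gas phase, at ωB97M-V/def2-TZVP//B3LYP-D3(BJ)/def2-SVP. What does it take to bend each partner into shape? The electronic distortion energy of partner A at B3LYP-D3(BJ)/def2-SVP in the gas phase, 18.4 kcal/mol, is larger than that of partner B, 6.4 kcal/mol. And what comes back once the distorted partners meet? The 18.4 kcal/mol of electronic energy to distort partner A, the 6.4 kcal/mol of electronic energy to distort partner B and the electronic interaction energy of -17.0 kcal/mol between them add up to the barrier of 7.8 kcal/mol in electronic energy above the separated molecules at B3LYP-D3(BJ)/def2-SVP in the gas phase.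

How high is the climb once free energy is counted? The calculation gives a 22.6 kcal/mol barrier above the separated molecules, in free energy (harmonic, 1 M) at ωB97M-V/def2-TZVP//B3LYP-D3(BJ)/def2-SVP in the gas phase. Where does the step end? It closes with a -40.3 kcal/mol reaction energy between the separate, relaxed molecules of the two sides, in free energy (harmonic, 1 M) at ωB97M-V/def2-TZVP//B3LYP-D3(BJ)/def2-SVP in the gas phase.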